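`C/[N:2]=[N+:7](\C)[N-:5]c1cc(F)cc(F)c1.C[C:9]#[CH:3]`

How high is the barrier of this step, when several different numbers can all be quoted for it?

Let us begin with the groups, as drawn. N2 carries a methyl group. N7, the central nitrogen with the formal positive charge, carries a second methyl group. N5 has the formal negative charge and carries the difluorophenyl ring. On the other partner, C9 bears a methyl group and C3 bears a hydrogen. Here is the whole step: `C/[N:2]=[N+:7](\C)[N-:5]c1cc(F)cc(F)c1.C[C:9]#[CH:3]>>C[N:2]1[N:7](C)[N:5](c2cc(F)cc(F)c2)[CH:3]=[C:9]1C`.

The step drawn here, read from left to right, is a 1,3-dipolar cycloaddition of an azimine to an alkyne.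

Two bonds form, N2-C9 and N5-C3, and a five-membered ring closes. C9-C3 drops to a double bond, and N2-N7 drops to a single bond.

What should the structures lead us to anticipate? The forecaster reasoned that this dipole should be reactive. It expected the alkyne to be a somewhat sluggish partner. It thought the difluorophenyl group would pull electron density away from N5. The forecaster reasoned that trading the alkyne's pi bond and the weak dipole for two new nitrogen-carbon bonds should be strongly downhill. It expected the three adjacent substituted nitrogens to repel one another through their lone pairs. It also expected the lost delocalization of the dipole to hold the gain back.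

Now for the numbers, starting with the convention. Unless something else is named, an energy here is an electronic energy at ωB97M-V/def2-TZVP on geometries from B3LYP-D3(BJ)/def2-SVP in the gas phase, and a barrier is counted from the separated molecules.

On that footing, the calculation gives a 15.3 kcal/mol barrier in electronic energy above the separated molecules at ωB97M-V/def2-TZVP//B3LYP-D3(BJ)/def2-SVP in the gas phase. The blind forecast of 17.0 kcal/mol for the barrier in electronic energy above the separated molecules at ωB97M-V/def2-TZVP//B3LYP-D3(BJ)/def2-SVP in the gas phase lies 1.7 kcal/mol over the calculated value and counts as a hit.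

Next, take the kinds of energy one at a time. With the zero-point term included, we have a 16.5 kcal/mol barrier in electronic energy with zero-point energy above the separated molecules at ωB97M-V/def2-TZVP//B3LYP-D3(BJ)/def2-SVP in the gas phase. Thermal terms bring a 15.9 kcal/mol barrier in enthalpy above the separated molecules at ωB97M-V/def2-TZVP//B3LYP-D3(BJ)/def2-SVP in the gas phase.

The free energy of activation is the gap in Gibbs free energy between the saddle point and the starting molecules, the quantity that governs the rate.

The harmonic treatment yields a 28.3 kcal/mol barrier in free energy (harmonic, 1 atm) above the separated molecules at ωB97M-V/def2-TZVP//B3LYP-D3(BJ)/def2-SVP in the gas phase. Treating the low modes differently yields a 28.6 kcal/mol barrier in free energy (low modes after Grimme, 1 atm) above the separated molecules at ωB97M-V/def2-TZVP//B3LYP-D3(BJ)/def2-SVP in the gas phase. Changing the standard state brings a 26.4 kcal/mol barrier in free energy (harmonic, 1 M) above the separated molecules at ωB97M-V/def2-TZVP//B3LYP-D3(BJ)/def2-SVP in the gas phase and a 26.7 kcal/mol barrier in free energy (low modes after Grimme, 1 M) above the separated molecules at ωB97M-V/def2-TZVP//B3LYP-D3(BJ)/def2-SVP in the gas phase.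

The level of theory is the other thing to vary: keeping the structures of the saddle point and of the minima on both sides as B3LYP-D3(BJ)/def2-SVP gave them, the barrier in electronic energy above the separated molecules in the gas phase is 9.9 kcal/mol at B3LYP-D3(BJ)/def2-SVP, 14.0 kcal/mol at M06-2X/6-311+G(d,p), 12.9 kcal/mol at PBE0-D3(BJ)/def2-TZVP and 15.3 kcal/mol at ωB97M-V/def2-TZVP. Counted against the level that made the geometries, going from B3LYP-D3(BJ)/def2-SVP to M06-2X/6-311+G(d,p)//B3LYP-D3(BJ)/def2-SVP, in electronic energy in the gas phase, raises the barrier, counted from the separated molecules, by 4.1 kcal/mol. In the same way, going from B3LYP-D3(BJ)/def2-SVP to PBE0-D3(BJ)/def2-TZVP//B3LYP-D3(BJ)/def2-SVP, in electronic energy in the gas phase, raises the barrier, counted from the separated molecules, by 3.0 kcal/mol.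

Finally, where does the step lead? The path ends with a reaction energy in electronic energy between the minima at the two ends of the path at ωB97M-V/def2-TZVP//B3LYP-D3(BJ)/def2-SVP in the gas phase that comes to -52.6 kcal/mol. The geometry's own level has a reaction energy in electronic energy between the minima at the two ends of the path at B3LYP-D3(BJ)/def2-SVP in the gas phase that comes to -51.3 kcal/mol. The two sides show a reaction energy in electronic energy between the separate, relaxed molecules of the two sides at ωB97M-V/def2-TZVP//B3LYP-D3(BJ)/def2-SVP in the gas phase that comes to -66.0 kcal/mol. The blind forecast of -42.0 kcal/mol for the reaction energy in electronic energy between the separate, relaxed molecules of the two sides at ωB97M-V/def2-TZVP//B3LYP-D3(BJ)/def2-SVP in the gas phase lies 24.0 kcal/mol over the calculated value.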